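Two azides, one alkyne, and I begin with the drawing. The allyl case is `C=CC[N:8]=[N+:4]=[N-:1].FC(F)[C:3]#[CH:9]>>C=CC[n:8]1[n:4][n:1][cH:9][c:3]1C(F)F`. C3 carries the difluoromethyl group and C9 carries a hydrogen. N8 carries a saturated carbon, and the double bond stands one atom beyond that carbon. The other azide is `C=C[N:8]=[N+:4]=[N-:1]`, with the vinyl group directly on N8. N8-C3 forms and N1-C9 forms. The change therefore sits on an atom that gains a bond.

The forecaster reasoned that the saturated carbon would insulate the azide from the allyl double bond. It reasoned that the vinyl group would be conjugated with the azide and that the lone pair of N8 would spread into its double bond. In the forecaster's view that should stabilise the separated azide. It argued that the alkyne would be electron-poor and that any loss of donating power in the azide should raise the barrier. It also expected part of the conjugation to be lost at the transition state, before the new ring could repay it. The forecaster concluded that the allyl azide would have the lower barrier. It guessed a size for the gap as well.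

Unless something else is named, barriers are counted from the separated molecules and given in electronic energy, in the gas phase, at ωB97M-V/def2-TZVP//B3LYP-D3(BJ)/def2-SVP. On the direction: the blind forecast that the allyl member would have the lower barrier holds: the barrier in electronic energy above the separated molecules at ωB97M-V/def2-TZVP//B3LYP-D3(BJ)/def2-SVP in the gas phase for the vinyl member, 17.7 kcal/mol, is higher than that for the allyl member, 16.2 kcal/mol. The blind forecast of 1.5 kcal/mol for the gap by which the allyl member would lie below the other, both barriers taken in electronic energy above the separated molecules at ωB97M-V/def2-TZVP//B3LYP-D3(BJ)/def2-SVP in the gas phase, came out exactly right, which counts as a hit. Going from one member to the other, the barrier in electronic energy above the separated molecules at ωB97M-V/def2-TZVP//B3LYP-D3(BJ)/def2-SVP in the gas phase of the allyl member lies 1.5 kcal/mol below that of the vinyl member.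

Now I turn to the transition states. By bond order is meant the Wiberg bond order in the IAO basis, by charge the IAO charge, at B3LYP-D3(BJ)/def2-SVP. I take the bond at the changed nitrogen, N8-C3, and then its partner, N1-C9. At the transition state of the allyl member, N1-C9 and N8-C3 are about equally far along. I repeat the question for the vinyl azide: N1-C9 and N8-C3 are about equally far along at the transition state of the vinyl member. As for the position on the path, the transition state is early in both members.

Next I look at the two nitrogens that take on the new bonds. The allyl member shows N8 with a charge of -0.19 e at the transition state of the allyl member. The vinyl member shows N8 with a charge of -0.17 e at the transition state of the vinyl member. At the other end of the azide, the charge on N1 at the transition state of the vinyl member, -0.13 e, is more positive than that at the transition state of the allyl member, -0.16 e. I settle the remaining measures in one go: the two members are about the same in the mean share of their change in bond order that the two forming bonds have made, the charge on C3, the charge on C9 and the synchronicity, all at the transition state.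

Where does the step end? Both paths close a triazole ring, and the reaction energy in electronic energy between the separate, relaxed molecules of the two sides at ωB97M-V/def2-TZVP//B3LYP-D3(BJ)/def2-SVP in the gas phase for the vinyl member, -74.6 kcal/mol, is higher than that for the allyl member, -78.2 kcal/mol. One check remains, the barriers once more with the geometry's own functional. The barrier in electronic energy above the separated molecules at B3LYP-D3(BJ)/def2-SVP in the gas phase for the vinyl member, 11.1 kcal/mol, is higher than that for the allyl member, 9.6 kcal/mol.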